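What exactly changes in this reaction, `C[C:1]1=[C:2](c2ncco2)[CH2:6][C:3](=[O:9])[CH2:8]1>>C[C:1]([C:2](c1ncco1)=[CH2:6])=[CH2:8].[C-:3]#[O+:9]`?

The step drawn here, read from left to right, is a cheletropic loss of carbon monoxide from a cyclic ketone to a diene.

Start with the groups around the ketone carbon. The ketone `C[C:1]1=[C:2](c2ncco2)[CH2:6][C:3](=[O:9])[CH2:8]1` has C3 in a five-membered ring, with O9 as its carbonyl oxygen. The two ring neighbours of C3, namely C6 and C8, are both methylene groups. C6 is bonded to C2 and C8 to C1, and C1 and C2 share the ring's double bond. C1 bears a methyl group; C2 bears an oxazole ring, attached through the oxazole carbon between its nitrogen and its oxygen. Two bonds break, C6-C3 and C8-C3. C3-O9 rises to a triple bond in the carbon monoxide `[C-:3]#[O+:9]`, drawn with a formal negative charge on C3 and a formal positive charge on O9. C6-C2 rises to a double bond, C1-C8 rises to a double bond, and C2-C1 drops to a single bond. The diene `[CH2:8]=[C:1](C)[C:2](=[CH2:6])c1ncco1` is the open chain C6, C2, C1, C8, with methylene ends at C6 and C8.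

Barriers are told in electronic energy, at B3LYP-D3(BJ)/def2-SVP; every barrier is taken from the reactant at its lowest located minimum; a solvent model enters by single points alone, on the geometries optimised in the gas phase. The barrier of this step is 59.3 kcal/mol in a conductor-like polarizable continuum model of acetonitrile, 61.1 kcal/mol in the SMD (solvation model based on density) continuum model of acetonitrile: a change of +1.8 kcal/mol. With 453 steps of this class counted, the barrier shifts by a median of +1.3 kcal/mol, in eight of ten steps by +1.0 kcal/mol to +2.1 kcal/mol; this step, itself counted, lies within that span. As for a further step of this class, the barrier in the SMD model of acetonitrile is estimated as the one in the conductor-like model of acetonitrile plus 1.3 kcal/mol, in most cases within 0.8 kcal/mol, the farthest that the span runs from its median; the margin tells how well the one model's barrier can stand in for the other's, nothing on either model's accuracy; at 0.8 kcal/mol the margin is over half of the median's 1.3 kcal/mol: the rule says which way the barrier shifts rather than how far. Worked through for this step, 59.3 kcal/mol plus 1.3 kcal/mol equals 60.6 kcal/mol; the barrier computed in the SMD model of acetonitrile is 61.1 kcal/mol, a distance of 0.5 kcal/mol, inside the margin; with nothing added the gap would be 1.8 kcal/mol.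

How often such an estimate holds was counted on some computed cases of the class; for further cases it may hold less often.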